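Every path in this case starts from the same two molecules, `C[N+:8](=[CH2:3])[N-:1]C(=O)C(F)(F)F` and `C/[CH:7]=[CH:2]\[N+](=O)[O-]`. The dipole has N8 as its middle atom, bearing a methyl group and the formal positive charge. C3 is a methylene end double-bonded to N8, and N1 carries the formal negative charge and the trifluoroacetyl group. The alkene has a double bond between C2, which bears the nitro group, and C7, which bears the methyl group. The two ends of the dipole, C3 and N1, must each bond to one of the alkene carbons, and that leaves two orientations.

One orientation joins C3 to C2 and N1 to C7, the nitro-bearing carbon at carbon: `C[N+:8](=[CH2:3])[N-:1]C(=O)C(F)(F)F.C/[CH:7]=[CH:2]\[N+](=O)[O-]>>C[N:8]1[CH2:3][C@H:2]([N+](=O)[O-])[C@H:7](C)[N:1]1C(=O)C(F)(F)F`. Its product is `C[C@H:7]1[C@@H:2]([N+](=O)[O-])[CH2:3][N:8](C)[N:1]1C(=O)C(F)(F)F`, in which C2 stands between C3 and C7 in the ring. The other orientation joins C3 to C7 and N1 to C2, the nitro-bearing carbon at nitrogen: `C[N+:8](=[CH2:3])[N-:1]C(=O)C(F)(F)F.C/[CH:7]=[CH:2]\[N+](=O)[O-]>>C[N:8]1[CH2:3][C@@H:7](C)[C@@H:2]([N+](=O)[O-])[N:1]1C(=O)C(F)(F)F`. Its product is `C[C@@H:7]1[CH2:3][N:8](C)[N:1](C(=O)C(F)(F)F)[C@@H:2]1[N+](=O)[O-]`, in which C2 is bonded to N1 and C7. Each orientation comes as an exo and an endo path. These two make the same new bonds and lead to the same drawn product, and they go by the shape of the transition state. On all four paths two new bonds form, C3-N8 drops to a single bond, and C2-C7 drops to a single bond.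

By bond order is meant the Wiberg bond order in the IAO basis, at B3LYP-D3(BJ)/def2-SVP. At what distances do the new bonds stand at each transition state, and how far have they come? How high is each barrier? Does the orientation make a difference to the barrier, and does the exo or endo shape? How evenly are the two new bonds made?

Take the exo path of the orientation that joins C3 to C2. Its optimised geometry shows 2.18 Å for C3-C2 and 2.21 Å for N1-C7 at the transition state of the exo nitro-bearing carbon at carbon path, and the two forming bonds have made 34% of their change in bond order on average. Now the other orientation, in its endo path, with C3 joined to C7 and N1 joined to C2. Here the calculation locates 2.00 Å for C3-C7 and 2.43 Å for N1-C2 at the transition state of the endo nitro-bearing carbon at nitrogen path, and the two forming bonds have made 36% of their change in bond order on average. The endo path of the orientation that joins C3 to C2 comes next. Its saddle point has 2.24 Å for C3-C2 and 2.16 Å for N1-C7 at the transition state of the endo nitro-bearing carbon at carbon path, and the two forming bonds have made 34% of their change in bond order on average. The exo path of the orientation that joins C3 to C7 remains. Its computed structure has 2.08 Å for C3-C7 and 2.34 Å for N1-C2 at the transition state of the exo nitro-bearing carbon at nitrogen path, and the two forming bonds have made 34% of their change in bond order on average.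

With the four structures in hand, the question of height can be taken up. Energies are given in electronic energy at ωB97M-V/def2-TZVP//B3LYP-D3(BJ)/def2-SVP in the gas phase and a barrier is counted from the separated molecules, unless something else is named. Placed in one row, in rising order of the barrier in electronic energy above the separated molecules at ωB97M-V/def2-TZVP//B3LYP-D3(BJ)/def2-SVP in the gas phase: the exo nitro-bearing carbon at carbon path, 7.8 kcal/mol, and the endo nitro-bearing carbon at carbon path, 7.9 kcal/mol, about the same; the endo nitro-bearing carbon at nitrogen path, 12.1 kcal/mol; the exo nitro-bearing carbon at nitrogen path, 13.2 kcal/mol. Is there a gap between the two paths that join C3 to C2? The barrier in electronic energy above the separated molecules at ωB97M-V/def2-TZVP//B3LYP-D3(BJ)/def2-SVP in the gas phase of the exo nitro-bearing carbon at carbon path and that of the endo nitro-bearing carbon at carbon path lie 0.1 kcal/mol apart, which counts as about the same. The exo nitro-bearing carbon at carbon path and the endo nitro-bearing carbon at carbon path lie too close to name a winner. And how do the paths that join C3 to C7 stand? Set against the endo one, the barrier in electronic energy above the separated molecules at ωB97M-V/def2-TZVP//B3LYP-D3(BJ)/def2-SVP in the gas phase of the exo nitro-bearing carbon at carbon path lies 4.3 kcal/mol below that of the endo nitro-bearing carbon at nitrogen path. Set against the exo one, the barrier in electronic energy above the separated molecules at ωB97M-V/def2-TZVP//B3LYP-D3(BJ)/def2-SVP in the gas phase of the exo nitro-bearing carbon at carbon path lies 5.4 kcal/mol below that of the exo nitro-bearing carbon at nitrogen path. The series shows a range of 5.4 kcal/mol between the lowest and the highest value of the barrier in electronic energy above the separated molecules at ωB97M-V/def2-TZVP//B3LYP-D3(BJ)/def2-SVP in the gas phase in the series.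

Now the reaction energies. In rising order of the reaction energy in electronic energy between the separate, relaxed molecules of the two sides at ωB97M-V/def2-TZVP//B3LYP-D3(BJ)/def2-SVP in the gas phase: the endo nitro-bearing carbon at carbon path, -47.3 kcal/mol, and the exo nitro-bearing carbon at carbon path, -47.3 kcal/mol, and the endo nitro-bearing carbon at nitrogen path, -46.9 kcal/mol, and the exo nitro-bearing carbon at nitrogen path, -46.9 kcal/mol, about the same.

What of the transition states themselves? As to their position along each path, the transition state is early in all four paths. How evenly are the two new bonds made at each one? In rising order of the synchronicity at the transition state: the endo nitro-bearing carbon at nitrogen path, 0.57; the exo nitro-bearing carbon at nitrogen path, 0.71; the endo nitro-bearing carbon at carbon path, 0.95, and the exo nitro-bearing carbon at carbon path, 0.97, about the same. Pair by pair, C3-C2 and N1-C7 are about equally far along at the transition state of the exo nitro-bearing carbon at carbon path. In the other orientation, at the transition state of the endo nitro-bearing carbon at nitrogen path, C3-C7 is further along than N1-C2. Back with the nitro-bearing carbon at carbon, N1-C7 and C3-C2 are about equally far along at the transition state of the endo nitro-bearing carbon at carbon path. For the fourth structure, at the transition state of the exo nitro-bearing carbon at nitrogen path, N1-C2 is less advanced than C3-C7.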